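The bonds to make and break stand in `C[C:4](C)=[NH:6].C#[C:5][NH:9]C>>C#[C:5][NH:6][C:4](C)(C)[NH:9]C`: N9-C4 and C5-N6 form, N9-C5 breaks, and C4-N6 drops to a single bond. What is called its class here: steps of two public data sets, computed anew, whose bonds form, break and change in order between the same elements and in the same pattern as this one's. What are the two molecules you start from? The one on the left is the imine of acetone: C4 carries two methyl groups and a double bond to N6, and N6 carries one hydrogen. And the one on the right? It is an amine with an ethynyl group on its nitrogen: N9 carries one hydrogen, one methyl group and C5, and C5 is the inner carbon of the ethynyl group, joined by its triple bond to a terminal carbon with one hydrogen. Which atoms react? Four of them: C4 and N6 from the imine, C5 and N9 from the amine. Each molecule brings one bond to the change, the imine its C4-N6 and the amine its N9-C5. At the saddle point these four reacting atoms form a ring of four atoms, running C4, N6, C5, N9. What about the hydrogens? None of them changes place: N6 and N9 each carry one hydrogen on both sides of the arrow, and the triple bond stands as drawn on both sides too. So what is new in the product? C4 now bears two nitrogens, N6 and N9, each by a single bond, beside its two methyl groups, and the ethynyl group now stands on N6.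
Both barriers are electronic energies in the gas phase, counted from the separated molecules, on geometries from B3LYP-D3(BJ)/def2-SVP. This step's barrier reads 51.0 kcal/mol at B3LYP/def2-SVP and 43.9 kcal/mol at B3LYP-D3(BJ)/def2-SVP, a move by -7.1 kcal/mol. Among the 106 steps of its class computed alike the median move is -6.7 kcal/mol; between -8.1 kcal/mol and -5.1 kcal/mol lie eight of ten: this step lies inside that span. Add the class's median to a barrier at B3LYP/def2-SVP: in eight of ten or more of these steps the sum lay within 1.6 kcal/mol of the barrier at B3LYP-D3(BJ)/def2-SVP; on a next step of the class allow for as much. For this step the sum is 44.3 kcal/mol and the barrier at B3LYP-D3(BJ)/def2-SVP 43.9 kcal/mol: 0.4 kcal/mol apart, within the allowance; with nothing added the two barriers lie 7.1 kcal/mol apart; this step is one of the 106 steps counted.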